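The question: for the step `c1ccccc1C(=O)c1c(OC[CH:8]=[CH2:4])[c:3]cc(c1O)C(c1ccccc1)=O>>O=C(c1ccccc1)c1c(O)c(C(c2ccccc2)=O)c2OC[CH:8][CH2:4][c:3]2c1`, how long is C4-C3 at the transition state, and how high does the barrier lie? C3, the ring carbon that bears the unpaired electron, has a ring carbon with a hydrogen on one side and the ring carbon carrying the oxygen of the allyl group on the other. Along that group, C8 and the terminal methylene carbon C4 share a double bond. Two benzoyl groups and a hydroxyl group sit elsewhere on the ring. C4-C3 forms and C4-C8 drops to a single bond, which leaves the unpaired electron on C8 in the product. The step is a closure of a six-membered ring by an aryl radical at an allyl group.

From the structures one would expect a very reactive radical, with the unpaired electron in an in-plane orbital. The forecaster reasoned that joining it to a weak alkene pi bond should release much energy and cost only a small intrinsic barrier. The forecaster argued that reaching C4 through the short tether should add to that barrier. The forecaster expected an early transition state with a long forming bond. The ring constraint should pull that bond slightly shorter than in an unconstrained addition.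

The source of both geometries and energies is a neural network potential named OrbMol v2. Barriers start from the path's first minimum, as gas-phase free energy (low modes after Grimme, 298 K, 1 atm). In the calculation, the reactant has C4-C8 at 1.32 Å at the reactant end of the path. The optimised saddle point has C4-C3 of length 2.34 Å at the transition state, alongside C4-C8 at 1.34 Å at the transition state. The guess of 2.32 Å for C4-C3 came out 0.02 Å too short. The product has a C4-C3 separation of 1.51 Å at the product end, alongside C4-C8 at 1.48 Å in the path's last minimum.

Now the energies. This step has a barrier that comes to 6.2 kcal/mol. It carries a reaction energy that comes to -37.5 kcal/mol between the minima at either end. As for the climb, the blind forecast of 8.5 kcal/mol for the barrier proved 2.3 kcal/mol too high. A single starting conformer lies behind the barrier. The potential mimics ωB97M-V/def2-TZVPD.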